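Which bonds break in the step `N#C[C:4]1=[C:1](Oc2ccccc2)[C@H:3]2O[C@@H:9]1[CH:7]=[CH:2]2>>N#C[C:4]#[C:1]Oc1ccccc1.o1[cH:3][cH:2][cH:7][cH:9]1`, and what stands on each side of it? Start with the groups on the reacting atoms, as drawn. C1 bears a phenoxy group, attached through its oxygen, and C4 bears a cyano group; these two carbons are joined by the substituted double bond of the ring. C3, next to C1, and C9, next to C4, are the two bridgehead carbons: each holds one hydrogen and the bridging oxygen. Beyond them lie C2 and C7, each with one hydrogen, joined by the other double bond of the ring.

The step drawn here, read from left to right, is a retro-Diels-Alder loss of an alkyne from a 7-oxanorbornadiene to a furan.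

The left side is a single bicyclic molecule, a six-membered carbon ring spanned by a one-atom oxygen bridge. The right side holds two separate molecules. One is the alkyne, an unbranched chain that runs from the cyano nitrogen through C4 and C1 to the phenoxy oxygen and ends in the phenyl ring. The other is furan, a five-membered ring of four carbons and one oxygen, with a hydrogen on each carbon.

Two single bonds of the reactant are gone on the product side: C3-C1 breaks and C9-C4 breaks. No pair of atoms is newly joined; the remaining changes lie in bonds that already exist. C4-C1 rises to a triple bond. In the furan, C3-C2 rises to a double bond and C7-C9 rises to a double bond, while C2-C7 drops to a single bond. The bridging oxygen is the ring oxygen of the furan, with C3 and C9 as its two neighbours.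

Both levels are run on one set of geometries, from B3LYP-D3(BJ)/def2-SVP; electronic energies in the gas phase are used throughout; a reaction energy is the difference between the separate, relaxed molecules of the two sides. This step's reaction energy reads 10.7 kcal/mol at B3LYP/def2-SVP and 20.3 kcal/mol at B3LYP-D3(BJ)/def2-SVP: a shift of +9.6 kcal/mol. Within the class, over 242 counted steps, shifts run from +5.5 kcal/mol to +10.2 kcal/mol in eight cases of ten, with a median of +7.0 kcal/mol; this step is among those counted and lies inside that span. For a further step in this class, the reaction energy at B3LYP-D3(BJ)/def2-SVP is estimated as the one at B3LYP/def2-SVP plus 7.0 kcal/mol, usually to within 3.2 kcal/mol (how far that span reaches from its median); that margin is on the change of level alone. For this step the rule yields 10.7 kcal/mol plus 7.0 kcal/mol, that is 17.7 kcal/mol, where B3LYP-D3(BJ)/def2-SVP gives 20.3 kcal/mol, a gap of 2.6 kcal/mol, inside the margin.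

How often such an estimate holds was counted on some computed cases of the class; for further cases it may hold less often.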